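`C[C:4](=[O:5])[N:1](C)[C:3](N)=O`

Four atoms make up the ring in which everything happens at the saddle point: N1, C3, O5 and C4. Note to self on how to read it from the structures. The reactant is `C[C:4](=[O:5])[N:1](C)[C:3](N)=O`. N1 carries a methyl group and two carbonyl carbons, C4 of the acetyl group and C3 of the carbamoyl group. O5 is the acetyl oxygen, joined to C4 by a double bond. The product is `C/[C:4]([O:5][C:3](N)=O)=[N:1]\C`. Here the carbamoyl group sits on O5 and N1 has let it go.

Bond by bond: C3-O5 forms, N1-C3 breaks. N1-C4 rises to a double bond, and C4-O5 drops to a single bond. So the carbamoyl carbon C3 moves from nitrogen to oxygen across the acetyl unit, and the amide part turns into an imidate-type unit with the methyl group still on N1. Nothing else in the molecule changes its connections; both methyl groups and the amino group on C3 ride along.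

What I want to keep from this one is about the numbers. The saddle point and the minima on both sides were optimised once, and the other levels are single points on those structures. How high is the climb out of the reactant minimum? How does that number move when the dispersion term is left out, and when functional and basis set are both exchanged? What do the same levels give for the reaction energy?

Convention before any energy: the level is B3LYP-D3(BJ)/def2-SVP in the gas phase and the energies are given in electronic energy, unless something else is named; a barrier is counted from the minimum at the reactant end of the path.

Barriers, functional after functional: with the saddle point and the minima on both sides kept as optimised at B3LYP-D3(BJ)/def2-SVP, the barrier in electronic energy above the minimum at the reactant end of the path in the gas phase comes to 48.4 kcal/mol at B3LYP/def2-SVP, 49.8 kcal/mol at M06-2X/def2-TZVP and 49.6 kcal/mol at B3LYP-D3(BJ)/def2-SVP.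

Now the reaction energies, in the same order of levels. Without the dispersion term the calculation gives a reaction energy of 22.9 kcal/mol in electronic energy between the minima at the two ends of the path at B3LYP/def2-SVP//B3LYP-D3(BJ)/def2-SVP in the gas phase. The second functional gives a reaction energy of 20.3 kcal/mol in electronic energy between the minima at the two ends of the path at M06-2X/def2-TZVP//B3LYP-D3(BJ)/def2-SVP in the gas phase. The geometry's own level gives a reaction energy of 24.4 kcal/mol in electronic energy between the minima at the two ends of the path at B3LYP-D3(BJ)/def2-SVP in the gas phase.

Then the shifts of the barrier. For the dispersion term, the calculation gives that at B3LYP-D3(BJ)/def2-SVP, in electronic energy, the D3(BJ) dispersion term raises the barrier, counted from the minimum at the reactant end of the path, by 1.2 kcal/mol. For the change of functional and basis set, going from B3LYP-D3(BJ)/def2-SVP to M06-2X/def2-TZVP//B3LYP-D3(BJ)/def2-SVP, in electronic energy in the gas phase, moves the barrier, counted from the minimum at the reactant end of the path, by 0.3 kcal/mol, which counts as about the same.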